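Look at the groups around the reacting atoms in `C/[C:8]([C:3](=[O:4])[O:6]O)=[CH:7]/O>>C[C:8](=[C:3]=[O:4])[C@H:7](O)[O:6]O`: C8 carries a methyl group, C7 carries a hydroxyl group and one hydrogen, and C3 is the carbonyl carbon of a peroxy acid group, with O4 as its carbonyl oxygen and O6 as the inner oxygen of the peroxy unit, which ends in a hydroxyl group. A carbon-oxygen bond forms, a carbon-oxygen bond breaks, a carbon-carbon single bond becomes a double bond and a carbon-carbon double bond becomes a single bond: this step and the other members of its class, steps that start from one molecule, taken from two public data sets and computed anew, share this pattern of bonds. The class takes in which changing bonds share an atom and leaves out all else in a structure; in size the members go up to 10 non-hydrogen atoms. What do you have on the left? One molecule that is both an enol and a peroxy acid: the hydroxyl group sits directly on C7 of the C8-C7 double bond, and the peroxy acid group sits directly on C8. Which bonds change? C7-O6 forms and C3-O6 breaks, C8-C7 drops to a single bond, and C3-C8 rises to a double bond. What shape do the reacting atoms take at the saddle point? C3, C8, C7 and O6 form a four-membered ring, and O4 lies outside it. And what is new on the right? You now have a ketene, and C7 has become a stereocentre bearing a hydrogen, a hydroxyl group and a hydroperoxy group attached through O6. One level throughout, B3LYP-D3(BJ)/def2-SVP, gas phase, geometries and harmonic frequencies included; in this class one molecule passes through the saddle point; each barrier is taken from the minimum at the reactant end of the path. To the electronic barrier is added the change in zero-point energy, the energy that a molecule's vibrations keep even at absolute zero. This step's barrier is 56.6 kcal/mol in electronic energy and 54.3 kcal/mol with zero-point energy: a correction of -2.3 kcal/mol. 284 steps of the class are counted: their median correction is -2.5 kcal/mol, and four of five run from -3.2 kcal/mol to -1.6 kcal/mol; this step's correction lies inside that range. For a further step of the class: its electronic barrier less 2.5 kcal/mol, margin 0.9 kcal/mol: enough in at least four of five counted steps. What the median correction gives here, 54.1 kcal/mol, misses the computed 54.3 kcal/mol by 0.2 kcal/mol: inside the margin.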